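Bonds to account for in `CC(C)O[C:2]1=[CH:3][C@H:1](C)[S:7](=O)(=O)[CH2:8]1>>CC(C)O[C:2](/[CH:3]=[CH:1]/C)=[CH2:8].O=[S:7]=O`: C1-S7 and C8-S7 break, C1-C3 rises to a double bond, C2-C8 rises to a double bond, and C3-C2 drops to a single bond. The step drawn here, read from left to right, is a cheletropic loss of sulfur dioxide from a 3-sulfolene to a diene.

Worth noting for later: every one of these bonds runs between atoms already joined in the reactant, so the list holds two breaks and three changes of bond order, and no pair of atoms gets newly connected.

Now atom by atom. The reactant, `CC(C)O[C:2]1=[CH:3][C@H:1](C)[S:7](=O)(=O)[CH2:8]1`, is a five-membered ring that runs C2, C3, C1, S7, C8 and back to C2. The ring's one carbon-carbon double bond is C3-C2. S7 is the sulfur: it bears two oxygens, each doubly bonded, and its two remaining bonds go to C1 and C8.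

Next, what sits on each reacting atom. C2 carries an isopropoxy group, attached through its oxygen. C3 carries one hydrogen. C1 carries a methyl group and one hydrogen, and it is the stereocentre of the reactant. C8 is a methylene carbon with two hydrogens, placed between S7 and C2. So the two carbons attached to sulfur differ as drawn: C1 has the methyl group, and C8 has only hydrogens.

On the product side, the diene `CC(C)O[C:2](/[CH:3]=[CH:1]/C)=[CH2:8]` is an open chain running C8, C2, C3, C1. C8 is now a methylene end, doubly bonded to C2. C2 still bears the isopropoxy group, so that group stands on an inner carbon of the diene. C1 is the other end of the diene and still bears its methyl group, with a double bond to C3 drawn trans: C2 and the methyl group lie on opposite sides of it. C1 is therefore no longer a stereocentre.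

The other product, `O=[S:7]=O`, holds S7 and its two oxygens, with no carbon attached. Neither product contains a ring. The carbons of the isopropyl group and of the methyl group carry no labels, and none of their bonds appears among the bonds that change.

A bond's progress is the share made of its change in Wiberg bond order from end to end of the path; the energies, electronic, in the gas phase, at B3LYP-D3(BJ)/def2-SVP, count from the minimum at the reactant end of the path. 15.9 kcal/mol is the barrier, -2.9 kcal/mol the reaction energy. The saddle point has C1-S7 at 2.40 Å (bond order 0.31) and C8-S7 at 2.03 Å (bond order 0.55). On the mean the two breaking bonds have come 45% of their way at the saddle point; the 408 steps of its class computed alike show a median of 54%, eight of ten between 50% and 58%: this step lies under the lower end of that span. Up to a reaction energy of +1.1 kcal/mol, their median, these steps make up the half with the lower reaction energies, with saddle points at a median of 54%; the other half at 55%: within a point of each other: in this class the two halves do not part; this step is of the half with the lower reaction energies. The 87 classes computed alike, cut in three by their median reaction energies: in the most downhill third (-107.9 kcal/mol to -31.5 kcal/mol) the classes' saddle points lie at a median of 27%, in the middle third at 39%, in the third at the uphill end (-9.5 kcal/mol to +39.7 kcal/mol) at 51%; this step's class, at +1.1 kcal/mol, is of the last third; for related steps textbooks know this direction, the more downhill the earlier the saddle point, as the Hammond postulate. Within 4 points of the median of this step's class: there lie eight of ten or more of its steps, and so much a next step of the class has to allow for. With the geometries unchanged, a better level, ωB97M-V/def2-TZVP, gives this step a barrier of 28.8 kcal/mol and a reaction energy of +10.7 kcal/mol. In electronic energy the step is therefore uphill, not downhill. At ωB97M-V/def2-TZVP the median reaction energy for this step's class would be about +14 kcal/mol in place of +1.1 kcal/mol.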